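Look at what has to be made in `[N-:1]=[N+:3]=[O:9].Fc1cc(F)cc(C[C:7]#[CH:6])c1>>Fc1cc(F)cc(C[c:7]2[n:1][n:3][o:9][cH:6]2)c1`: two new bonds, O9-C6 and N1-C7, and no bond is broken outright as drawn. As drawn, from left to right, this step is a 1,3-dipolar cycloaddition of nitrous oxide to an alkyne. What are the two molecules? Nitrous oxide is a chain of three atoms, N1, N3 and O9, with a formal negative charge on N1 and a formal positive charge on N3. The partner is a terminal alkyne: C6 carries a hydrogen, and C7 carries a methylene group that links it to a benzene ring with two fluorine atoms, each meta to that methylene. What about the bonds already in place? C6-C7 is drawn as a triple bond, N3-N1 and O9-N3 as double bonds, and in the product all three stand in the new ring. And what is new in the product? It has a five-membered ring, closed through O9-C6 and N1-C7, and the formal charges on N1 and N3 are gone. C6 now bears its hydrogen beside O9, and C7 bears the methylene beside N1. Both barriers are electronic energies in the gas phase, counted from the separated molecules, on geometries from B3LYP-D3(BJ)/def2-SVP. This step's barrier reads 23.8 kcal/mol at B3LYP-D3(BJ)/def2-SVP and 26.8 kcal/mol at B3LYP-D3(BJ)/def2-TZVP, a move by +3.0 kcal/mol. The median move among 119 steps of its class computed alike is +3.2 kcal/mol; eight of ten of those steps lie between +2.9 kcal/mol and +3.5 kcal/mol: this step lies inside that span. For a next step of this class computed alike, add the class's median to its barrier at B3LYP-D3(BJ)/def2-SVP and allow 0.3 kcal/mol either way for the barrier at B3LYP-D3(BJ)/def2-TZVP: eight of ten or more of the steps counted came within the allowance. This step's own barriers, 23.8 kcal/mol at B3LYP-D3(BJ)/def2-SVP and 26.8 kcal/mol at B3LYP-D3(BJ)/def2-TZVP, differ by 3.0 kcal/mol; with the median added the sum reads 27.0 kcal/mol and misses by 0.2 kcal/mol: within the allowance. This step is itself among the 119 steps counted.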